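How high is the barrier of this step, and which of the several numbers quoted for it is the barrier?

Let us begin with the drawing, `C[B@H-:6](c1ccc(Br)cc1)[N+:1](C)=[CH2:8]>>C[B:6](c1ccc(Br)cc1)[N:1](C)[CH3:8]`. On the left, B6 carries a methyl group, a para-bromophenyl ring, H6 and N1, and boron bears a formal negative charge. N1 carries a methyl group and a formal positive charge, and a double bond joins it to C8, a methylene end. On the right, the former H6 is bonded to C8, N1 carries two methyl groups, and boron has three neighbours. Neither boron nor nitrogen has a formal charge there. So H6-C8 forms, B6-H6 breaks, and C8-N1 drops to a single bond.

The step drawn here, read from left to right, is a hydride shift from boron to carbon in the Lewis adduct of a borane and an imine.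

The step starts from the Lewis adduct of the borane and the imine, and the B-N bond stays; the saddle point and the path are computed here for that adduct alone, in the gas phase.

Two questions are open. How high does the saddle point stand above that adduct? And how far does the number move when we change the kind of energy, the level of theory or the medium? Keep one thing in mind as we go: every number below belongs to one and the same saddle point, and each belongs to its own setting.

We need a fixed starting point. The setting, unless another is named: electronic energy, ωB97M-V/def2-TZVP//B3LYP-D3(BJ)/def2-SVP, the gas phase, with a barrier measured from the reactant at its lowest located minimum. The step faces a 29.5 kcal/mol barrier above the reactant at its lowest located minimum, in electronic energy at ωB97M-V/def2-TZVP//B3LYP-D3(BJ)/def2-SVP in the gas phase.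

Now we walk through the kinds of energy, one at a time. The zero-point term brings us to a 27.9 kcal/mol barrier above the reactant at its lowest located minimum, in electronic energy with zero-point energy at ωB97M-V/def2-TZVP//B3LYP-D3(BJ)/def2-SVP in the gas phase. Next on the ladder stands a 27.8 kcal/mol barrier above the reactant at its lowest located minimum, in enthalpy at ωB97M-V/def2-TZVP//B3LYP-D3(BJ)/def2-SVP in the gas phase. Free energy then gives a 28.4 kcal/mol barrier above the reactant at its lowest located minimum, in free energy (harmonic, 1 atm) at ωB97M-V/def2-TZVP//B3LYP-D3(BJ)/def2-SVP in the gas phase. The treatment of the low modes leads to a 28.0 kcal/mol barrier above the reactant at its lowest located minimum, in free energy (low modes after Grimme, 1 atm) at ωB97M-V/def2-TZVP//B3LYP-D3(BJ)/def2-SVP in the gas phase.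

One choice remains. The standard state of a free energy for dissolved species is the reference concentration at which each species is taken to be present. On the other standard state, the harmonic route gives a 28.4 kcal/mol barrier above the reactant at its lowest located minimum, in free energy (harmonic, 1 M) at ωB97M-V/def2-TZVP//B3LYP-D3(BJ)/def2-SVP in the gas phase. The route through the low modes gives a 28.0 kcal/mol barrier above the reactant at its lowest located minimum, in free energy (low modes after Grimme, 1 M) at ωB97M-V/def2-TZVP//B3LYP-D3(BJ)/def2-SVP in the gas phase.

Now for the level of theory. With the saddle point and the minima on both sides kept as optimised at B3LYP-D3(BJ)/def2-SVP, the barrier in electronic energy above the reactant at its lowest located minimum in the gas phase comes to 30.3 kcal/mol at B3LYP-D3(BJ)/def2-SVP, 30.3 kcal/mol at B3LYP-D3(BJ)/6-31G(d), 30.5 kcal/mol at B3LYP-D3(BJ)/def2-TZVP, 28.2 kcal/mol at PBE0-D3(BJ)/def2-TZVP and 29.5 kcal/mol at ωB97M-V/def2-TZVP. Measured against the level of the geometries, going from B3LYP-D3(BJ)/def2-SVP to B3LYP-D3(BJ)/6-31G(d)//B3LYP-D3(BJ)/def2-SVP, in electronic energy in the gas phase, moves the barrier, counted from the reactant at its lowest located minimum, by 0.0 kcal/mol: the two values count as about the same. With the larger basis set of the same family, going from B3LYP-D3(BJ)/def2-SVP to B3LYP-D3(BJ)/def2-TZVP//B3LYP-D3(BJ)/def2-SVP, in electronic energy in the gas phase, moves the barrier, counted from the reactant at its lowest located minimum, by 0.2 kcal/mol: the two values count as about the same. For the change of functional, going from B3LYP-D3(BJ)/def2-SVP to PBE0-D3(BJ)/def2-TZVP//B3LYP-D3(BJ)/def2-SVP, in electronic energy in the gas phase, lowers the barrier, counted from the reactant at its lowest located minimum, by 2.1 kcal/mol.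

The medium comes last. The barrier, counted from the reactant at its lowest located minimum, rises by 1.4 kcal/mol on the way from the gas phase into a conductor-like polarizable continuum model of toluene, at B3LYP-D3(BJ)/def2-SVP, in electronic energy. In the second model of that solvent, the barrier, counted from the reactant at its lowest located minimum, rises by 1.8 kcal/mol on the way from the gas phase into the SMD (solvation model based on density) continuum model of toluene, at B3LYP-D3(BJ)/def2-SVP, in electronic energy. For the other solvent, the barrier, counted from the reactant at its lowest located minimum, rises by 2.7 kcal/mol on the way from the gas phase into a conductor-like polarizable continuum model of acetonitrile, at B3LYP-D3(BJ)/def2-SVP, in electronic energy. In its second model, the barrier, counted from the reactant at its lowest located minimum, rises by 3.1 kcal/mol on the way from the gas phase into the SMD (solvation model based on density) continuum model of acetonitrile, at B3LYP-D3(BJ)/def2-SVP, in electronic energy.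

That leaves the place where the step leads. The step has a reaction energy that comes to -32.6 kcal/mol between the minima at the two ends of the path, in electronic energy at B3LYP-D3(BJ)/def2-SVP in the gas phase. The step has a reaction energy that comes to -31.8 kcal/mol between the minima at the two ends of the path, in electronic energy at ωB97M-V/def2-TZVP//B3LYP-D3(BJ)/def2-SVP in the gas phase.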